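Two methyl groups and a pyridine ring sit next to the reacting atoms in this drawing: `C[C:9]#[C:4]C.c1cncc([S:3][OH:8])c1>>C/[CH:9]=[C:4](\C)[S@@:3](c1cccnc1)=[O:8]`. The step drawn here, read from left to right, is a syn addition of a sulfenic acid to an alkyne over five centres, giving the vinyl sulfoxide.

C9 and C4 are the two carbons of the triple bond in `CC#CC`, and each carries one methyl group. The molecule is symmetrical as drawn, and the labels alone tell its two ends apart. In `[OH:8][S:3]c1cccnc1`, S3 sits directly on a carbon of the pyridine ring, and one ring carbon lies between that carbon and the ring nitrogen. S3 is joined to O8 by a single bond, and H8 sits on O8.

The right-hand side is one molecule, `C/[CH:9]=[C:4](\C)[S@:3](=[O:8])c1cccnc1`, and it holds every atom of the two molecules on the left. Two bonds are new there: C9-H8 and C4-S3. One bond is gone: O8-H8. C9-C4, a triple bond on the left, is drawn as a double bond on the right. The former H8 on C9 and S3 on C4 stand on the same side of that double bond, and the two methyl groups stand on the other side. The sulfur-oxygen bond, single on the left, is drawn double on the right. S3 is drawn there as a stereocentre with one configuration.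

The class is one in which two molecules become one; the level is B3LYP-D3(BJ)/def2-SVP in the gas phase, for geometries and harmonic frequencies too; a reaction energy here is the product side's energy less the reactant side's, taken between the separate, relaxed molecules of the two sides; 298.15 K, every species an ideal gas at 1 atm. A correction of +15.4 kcal/mol leads from this step's reaction energy of -21.8 kcal/mol in electronic energy to -6.4 kcal/mol in free energy. The entropy term alone comes to +13.4 kcal/mol: the product is one molecule where two moved and turned freely, and that motion is now vibration; beside the entropy term stands +2.0 kcal/mol of zero-point energy and thermal enthalpy. For the 22,021 computed steps of whatever class in which two molecules become one, the largest with 28 non-hydrogen atoms, the median of the corrections is +18.1 kcal/mol and four in five fall between +16.1 kcal/mol and +19.7 kcal/mol; a step of an unknown class can go by this: add 18.1 kcal/mol to its electronic reaction energy, give or take 2.0 kcal/mol. The margin is too narrow for some kinds of joining, though, whose correction is only about 15 kcal/mol. The 289 steps counted for this class have their median correction at +15.2 kcal/mol, and four in five of the corrections lie between +14.0 kcal/mol and +16.5 kcal/mol; the step told here stands inside that range. Knowing the class sharpens the estimate: add 15.2 kcal/mol to the electronic reaction energy of a further step to reach the one in free energy, margin 1.3 kcal/mol, that range's farthest reach from its median; both margins are on the correction between the two kinds of energy, neither on the level's own error. On this step, by the count of molecules alone, -21.8 kcal/mol plus 18.1 kcal/mol gives -3.7 kcal/mol, 2.7 kcal/mol from the computed -6.4 kcal/mol: outside the count's margin of 2.0 kcal/mol. With the class known, -21.8 kcal/mol plus 15.2 kcal/mol comes to -6.6 kcal/mol, which leaves 0.2 kcal/mol to the computed -6.4 kcal/mol, inside the class's margin of 1.3 kcal/mol; the nearer estimate is the class's.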